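`[CH2:5]=[N+:3]=[N-:8].C/[CH:7]=[CH:1]/C>>C[C@H:7]1[CH2:5][N:3]=[N:8][C@@H:1]1C`

`[CH2:5]=[N+:3]=[N-:8].C[Si](C)(C)/[CH:1]=[CH:7]/C>>C[Si](C)(C)[C@@H:1]1[N:8]=[N:3][CH2:5][C@H:7]1C`

The pair shown is made of two reactions of a single class: from left to right as drawn, a 1,3-dipolar cycloaddition of a diazo compound to an alkene each time.

Same in both: the left-hand side holds the diazo compound, a chain of C5, N3 and N8 with a formal plus charge on N3 and a formal minus charge on N8, and beside it an open-chain alkene with its double bond between C7 and C1 and a methyl group on C7. The right-hand side of each is one neutral molecule, a five-membered ring running C5, N3, N8, C1, C7, with N3 and N8 joined by a double bond. Note to self on the bonds: the ring has two that the left-hand side lacks, so C5-C7 forms and N8-C1 forms. C5-N3 drops to a single bond, and C7-C1 drops to a single bond. The formal charges on N3 and N8 are gone.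

Now the one change of group, which is on C1. The methyl member has a methyl group there; the trimethylsilyl member has a trimethylsilyl group, attached through its silicon. On the left-hand side, C1 is one end of the C7-C1 double bond. On the right-hand side the group is still on C1, now a ring carbon bonded to N8 and C7. On both sides, then, it stands directly on an atom whose bonds change.

Lower means more negative or less positive, and a lower member is named only where the two differ by more than 1.0 kcal/mol; what is compared throughout is the electronic reaction energy at B3LYP-D3(BJ)/def2-SVP; in the solvent model no structure is relaxed again: reactants and products stand as optimised in the gas phase; right-hand side less left-hand side, taken between the separate, relaxed molecules of the two sides: that is either member's reaction energy.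

The reaction energies in the gas phase are -33.0 kcal/mol (the methyl member) and -34.3 kcal/mol (the trimethylsilyl member), so that the trimethylsilyl member lies 1.3 kcal/mol lower.

In a conductor-like polarizable continuum model of acetonitrile, -35.3 kcal/mol is computed as the reaction energy of the methyl member, -36.6 kcal/mol as that of the trimethylsilyl member; the difference comes to 1.3 kcal/mol, and the lower value belongs to the trimethylsilyl member.

On paper, the trimethylsilyl member's reaction forwards and the methyl member's backwards add up to an exchange, whose energy is the trimethylsilyl member's reaction energy less the methyl member's.

On going from the gas phase to the conductor-like model of acetonitrile the reaction energy of the methyl member shifts by -2.3 kcal/mol, the one of the trimethylsilyl member by -2.3 kcal/mol: the difference stays at -1.3 kcal/mol, the same to the tenth.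

Within the class (132 counted pairs from 150 reactions), the median sizes are 1.6 kcal/mol for the shift of a reaction energy and 0.6 kcal/mol for the change of a difference; in eight pairs out of ten the change stays at 1.3 kcal/mol or less; 92 pairs can be ranked in the gas phase, and in the conductor-like model of acetonitrile the ranking is unchanged in 84, reversed in none and lost, as too close, in 8; this pair was itself counted.

In the case of one more pair from this class, the difference in the conductor-like model of acetonitrile can be put equal to the one in the gas phase, a rule that is off by 1.3 kcal/mol or less eight times out of ten; in 84 of the 92 ranked pairs the lower member stays the same; single reaction energies are shifted at least twice as much, 1.6 kcal/mol against 0.6 kcal/mol in the median; the 1.3 kcal/mol reflects how the differences scatter, not how accurate the continuum model is.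

The rule holds exactly here: the difference is the same to the tenth at both settings; in the gas phase as in the conductor-like model of acetonitrile, the lower reaction energy belongs to the trimethylsilyl member.

How often such an estimate holds was counted on some computed cases of the class; for further cases it may hold less often.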